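What can be read off the drawn structures before any energy is asked for? One molecule is `[O:9]=[CH2:3]`: a carbonyl group whose carbon C3 bears two hydrogens and whose oxygen is O9. The other is `O=[C:7]=[N:1][OH:5]`: N1 stands between a cumulated carbon, C7, which carries an unlabelled oxygen at its outer end, and a hydroxyl group, O5. The product is `O=[C:7]([N:1]1[O:9][CH2:3]1)[OH:5]`, a ring of three atoms, N1, O9 and C3, with a carboxylic acid group on N1.

Which bonds have to change to get there? C3-N1 forms and N1-O9 forms, so both ends of the carbonyl group become attached to the same nitrogen and the ring closes. The hydroxyl group leaves the nitrogen: N1-O5 breaks, and C7-O5 forms, which places that group on the neighbouring carbon. N1-C7 drops to a single bond, and C3-O9 drops to a single bond. Six bonds change in this one step.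

How high is the barrier for so much rearrangement, and how firmly does the number stand once the level is changed? A convention has to be fixed before either question can be taken up: unless something else is named, an energy here is an electronic energy at B3LYP-D3(BJ)/def2-SVP in the gas phase, and a barrier is counted from the separated molecules. The saddle point and the minima on both sides were optimised at B3LYP-D3(BJ)/def2-SVP; each further level is a single point on those geometries.

What happens to the barrier when the same functional and basis set are kept and only the correction in the name is left off? The calculation gives that in electronic energy in the gas phase, the change from B3LYP-D3(BJ)/def2-SVP to B3LYP/def2-SVP//B3LYP-D3(BJ)/def2-SVP raises the barrier, counted from the separated molecules, by 2.9 kcal/mol.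

What does the next level in the row do? Here the calculation gives that in electronic energy in the gas phase, the change from B3LYP-D3(BJ)/def2-SVP to M06-2X/def2-TZVP//B3LYP-D3(BJ)/def2-SVP raises the barrier, counted from the separated molecules, by 3.5 kcal/mol.

And the remaining level? According to the calculation, in electronic energy in the gas phase, the change from B3LYP-D3(BJ)/def2-SVP to ωB97M-V/def2-TZVP//B3LYP-D3(BJ)/def2-SVP moves the barrier, counted from the separated molecules, by 0.7 kcal/mol, which counts as about the same.

With the shifts known, what are the barriers themselves, level by level in the same order? By the calculation, the barrier in electronic energy above the separated molecules in the gas phase, always with the saddle point and the minima on both sides as optimised at B3LYP-D3(BJ)/def2-SVP, comes to 33.5 kcal/mol at B3LYP-D3(BJ)/def2-SVP, 36.4 kcal/mol at B3LYP/def2-SVP, 36.9 kcal/mol at M06-2X/def2-TZVP and 32.8 kcal/mol at ωB97M-V/def2-TZVP.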